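`F[C:4]1=[CH:6][CH2:2][N:7]=[N:8][C@H:3]1c1ccccc1>>F/[C:4]([CH:6]=[CH2:2])=[CH:3]\c1ccccc1.[N:7]#[N:8]`

`CC[C:4]1=[CH:6][CH2:2][N:7]=[N:8][C@H:3]1c1ccccc1>>CC/[C:4]([CH:6]=[CH2:2])=[CH:3]\c1ccccc1.[N:7]#[N:8]`

One class holds both reactions shown: taken from left to right as drawn, either one is a retro-Diels-Alder loss of dinitrogen from a 3,6-dihydropyridazine to a diene.

In the fluoro member and the ethyl member alike, the left-hand side is one molecule: a six-membered ring that runs C4, C6, C2, N7, N8, C3 and back to C4, with a double bond between C4 and C6 and another between N7 and N8. The right-hand side of each reaction holds two molecules: dinitrogen, made of N7 and N8, and an open chain of four carbons in the sequence C2, C6, C4, C3, with a methylene end at C2 and a phenyl group at C3. Two bonds are gone on the right-hand side, C2-N7 and C3-N8, and the ring is gone with them. C2-C6 and C4-C3 are drawn single on the left-hand side and double on the right-hand side. N8-N7 rises to a triple bond. C6-C4 drops to a single bond. The one group that is changed stands on C4: a fluorine atom in the fluoro member, an ethyl group in the ethyl member. On the left-hand side C4 is a ring atom next to C3, which loses its bond to N8. On the right-hand side the group is still on C4, now an inner diene carbon between C6 and C3. C4 is thus an atom whose bonds to carbon change, and the group's own bond to C4 stays as drawn.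

The four reaction energies are computed at B3LYP-D3(BJ)/def2-SVP for the gas phase; both reaction energies are defined alike: the difference between the separate, relaxed molecules of the two sides, with the left-hand side subtracted; lower means more negative or less positive, and a lower member is named only where the two differ by more than 1.0 kcal/mol; the structures of reactants and products were optimised once, at B3LYP-D3(BJ)/def2-SVP, and their harmonic frequencies come from that level too; in the free energies the temperature is 298.15 K and each molecule is an ideal gas at 1 atm; where one molecule becomes two, vibration is traded for the free motion of a further molecule, and the entropy so gained puts the reaction energy in free energy below the electronic one.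

Taken in electronic energy, the reaction energy is -39.6 kcal/mol in the fluoro member's case and -32.7 kcal/mol in the ethyl member's: a difference of 6.9 kcal/mol, and the fluoro member lies lower.

In free energy, -54.1 kcal/mol is computed as the reaction energy of the fluoro member, -47.0 kcal/mol as that of the ethyl member: a difference of 7.1 kcal/mol, and the fluoro member lies lower.

The ethyl member's reaction energy less the fluoro member's equals the energy of an exchange on paper, in which the ethyl member's reaction runs forwards and the fluoro member's backwards.

The fluoro member's reaction energy shifts by -14.5 kcal/mol between electronic energy and free energy; the ethyl member's shifts by -14.3 kcal/mol: the difference goes from +6.9 kcal/mol to +7.1 kcal/mol, a change of 0.2 kcal/mol.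

From 253 reactions of this class 315 pairs were formed and counted: signs aside, the median is 14.8 kcal/mol for a reaction energy's shift and 0.4 kcal/mol for a difference's change, and 0.8 kcal/mol bounds the change in eight pairs out of ten; for the 240 pairs that can be ranked in electronic energy, the ranking in free energy is the same in 216, reversed in none and too close to call in 24; that count includes this pair.

For one more pair from the class, no correction is applied: the difference in electronic energy is taken over in free energy, and eight times out of ten that misses by 0.8 kcal/mol or less; in 216 of the 240 ranked pairs the lower member stays the same; for a single reaction energy the median shift is 14.8 kcal/mol, two times the difference's 0.4 kcal/mol or more; agreement between the two settings is counted; the accuracy of the harmonic treatment is a separate matter.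

This pair: a change of 0.2 kcal/mol in the difference, within the 0.8 kcal/mol that covers eight pairs in ten; and the fluoro member keeps the lower reaction energy from electronic energy to free energy.

How often such an estimate holds was counted on some computed cases of the class; for further cases it may hold less often.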